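Groups first, in `COC(=O)[C:8]#[N+:6][S-:5].CC(C)(C)[C:7]#[CH:1]>>COC(=O)[c:8]1[n:6][s:5][cH:1][c:7]1C(C)(C)C`: the ester group, a methyl ester, sits on C8, and the tert-butyl group sits on C7. As drawn, from left to right, this step is a 1,3-dipolar cycloaddition of a nitrile sulfide to an alkyne.

Notes on the partners. The nitrile sulfide, `COC(=O)[C:8]#[N+:6][S-:5]`, is a chain of three reacting atoms: C8, N6 and S5. C8 is joined to the carbonyl carbon of the ester group and bound to N6 by a triple bond. N6 carries the formal positive charge. S5 is bonded to N6 alone and carries the formal negative charge. The two charges stand on neighbouring atoms, and the molecule as a whole is neutral. The reacting ends of this chain are C8 and S5, with N6 between them.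

The alkyne, `[CH:1]#[C:7]C(C)(C)C`, has its triple bond between C7 and C1. C7 is joined to the central carbon of the tert-butyl group, which holds three methyl groups. C1 carries one hydrogen and nothing else, making this a terminal alkyne.

Now the pairing, as drawn. C8 links to C7, joining the carbon with the ester group to the carbon with the tert-butyl group. S5 links to C1, the carbon with the hydrogen. Two bonds form, C8-C7 and S5-C1, and none breaks. The triple bonds C8-N6 and C7-C1 are drawn as triple on the left side only.

What is new in the product, `COC(=O)[c:8]1[n:6][s:5][cH:1][c:7]1C(C)(C)C`, is a five-membered ring of C8, N6, S5, C1 and C7, with the formal charges gone. The ester group and the tert-butyl group stand on neighbouring ring carbons, and the hydrogen on C1 stands next to S5.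

B3LYP-D3(BJ)/def2-SVP, gas phase, for energies, geometries and harmonic frequencies alike; in this class two molecules meet at the saddle point, and both barriers count from the separated molecules. Added here is the change in zero-point energy, the energy that a molecule's vibrations keep even at absolute zero. The barrier goes from 9.1 kcal/mol in electronic energy to 9.8 kcal/mol with zero-point energy: by +0.7 kcal/mol. In the 337 reactions counted for this class the median correction is +0.5 kcal/mol, four in five from +0.3 kcal/mol to +0.8 kcal/mol. Adding 0.5 kcal/mol to the electronic barrier of each of these reactions gave the one with zero-point energy to within 0.3 kcal/mol in at least four cases in five: the margin to keep. This reaction's own sum, 9.6 kcal/mol, misses the computed 9.8 kcal/mol by 0.2 kcal/mol: inside the margin.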